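`c1ccc([CH:5]=[N+:9]=[N-:4])cc1.FC(F)(F)[C:7]#[CH:8]>>FC(F)(F)[C:7]1=[CH:8][C@@H:5](c2ccccc2)[N:9]=[N:4]1`

`CC(=O)[CH:5]=[N+:9]=[N-:4].FC(F)(F)[C:7]#[CH:8]>>CC(=O)[C@@H:5]1[N:9]=[N:4][C:7](C(F)(F)F)=[CH:8]1`

The pair shown is made of two reactions of a single class: from left to right as drawn, a 1,3-dipolar cycloaddition of a diazo compound to an alkyne each time.

The phenyl member and the acetyl member have in common the alkyne, with its trifluoromethyl group on C7 and its hydrogen on C8, and the diazo chain of C5, N9 and N4. On the left-hand side of each reaction stand two separate molecules: the alkyne, with a triple bond between C7 and C8, and the diazo compound, with a double bond between C5 and N9, a formal positive charge on N9 and a formal negative charge on N4. On the right-hand side stands one molecule, with a ring of five atoms: C5, N9, N4, C7 and C8. The changes of bonding are the same in both members. Two bonds are new: C5-C8 and N4-C7. C5-N9 drops to a single bond. C8-C7, triple on the left, is drawn double on the right. The formal charges on N9 and N4 are gone. No bond is lost outright: every pair of atoms bonded on the left remains bonded on the right. The one group that is changed is the substituent on C5: a phenyl ring in the phenyl member, an acetyl group in the acetyl member. On both sides of each reaction this group is attached directly to C5, an atom whose bonds change. On the right-hand side, C5 is the ring carbon between N9 and C8.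

For both members the reaction energy is taken between the separate, relaxed molecules of the two sides, right-hand side less left-hand side; only the level changes; the reaction energies stay electronic and in the gas phase; the structures of reactants and products were optimised once, at B3LYP-D3(BJ)/def2-SVP, and both levels use them; reaction energies are ranked with their signs, the more negative being the lower, and not ranked at 1.0 kcal/mol or less apart.

At M06-2X/def2-TZVP the phenyl member shows a reaction energy of -51.8 kcal/mol, the acetyl member one of -48.1 kcal/mol: a difference of 3.7 kcal/mol, and the phenyl member lies lower.

For the reaction energy at ωB97M-V/def2-TZVP the calculation returns -57.3 kcal/mol for the phenyl member and -53.0 kcal/mol for the acetyl member: the phenyl member is lower in reaction energy by 4.3 kcal/mol.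

The difference, the acetyl member's reaction energy less the phenyl member's, is what a formal exchange would cost or give: the acetyl member's reaction forwards together with the phenyl member's backwards.

Putting ωB97M-V/def2-TZVP in place of M06-2X/def2-TZVP shifts the phenyl member's reaction energy by -5.5 kcal/mol and the acetyl member's by -4.9 kcal/mol; with its sign, the difference is +3.7 kcal/mol before and +4.3 kcal/mol after the change, 0.6 kcal/mol apart.

For 329 pairs from 315 reactions of the class, by size, reaction energies shift by 5.1 kcal/mol in the median and differences change by 0.4 kcal/mol; eight in ten differences change by no more than 0.7 kcal/mol; for the 261 pairs that can be ranked at M06-2X/def2-TZVP, the ranking at ωB97M-V/def2-TZVP is the same in 254, reversed in none and too close to call in 7; this pair is part of that count.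

Looking ahead to the next pair of this class, take the difference as it stands at M06-2X/def2-TZVP and use that value at ωB97M-V/def2-TZVP: eight pairs out of ten stay within 0.7 kcal/mol; the lower member stays the lower in 254 of 261 pairs that can be ranked; single reaction energies are shifted at least twice as much, 5.1 kcal/mol against 0.4 kcal/mol in the median; the accuracy of either level is not what these counts test.

Carried over unchanged, this pair's difference would be off by 0.6 kcal/mol, within the 0.7 kcal/mol allowed; at M06-2X/def2-TZVP as at ωB97M-V/def2-TZVP, the lower reaction energy belongs to the phenyl member.

How often such an estimate holds was counted on some computed cases of the class; for further cases it may hold less often.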